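`C/[CH:8]=[CH:9]\[CH:1]=[CH:7]/N`

Question: what does replacing the hydrogen on C1 by a methyl group do to the barrier of this four-membered ring closure?

Read the structures as drawn. The hydrogen member is `C/[CH:8]=[CH:9]\[CH:1]=[CH:7]/N>>C[CH:8]1[CH:9]=[CH:1][CH:7]1N`, and the methyl member is `C/[CH:8]=[CH:9]\[C:1](C)=[CH:7]/N>>C[CH:8]1[CH:9]=[C:1](C)[CH:7]1N`. In both reactants a chain of four carbons, C8, C9, C1 and C7, carries two double bonds. C7 bears the amino group and C8 bears a methyl group. In the product C7-C8 forms, and the four reacting atoms make a ring of four. C1-C7 drops to a single bond, C9-C8 drops to a single bond, and C1-C9 rises to a double bond. The varied group sits on C1, an inner carbon of the chain. C1 is bonded to C7, one end of the new bond, and takes no part in the new bond itself.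

From the structures alone the forecaster reasoned along three lines. It reasoned that a methyl group on C1 would press against the neighbouring C7 and its amino group in the reactant and would push the reactant up in energy, but it was mistaken about the amino group, which as drawn lies trans to that methyl group across the double bond. It thought that C1 would stay an unsaturated centre at the saddle point and that a methyl group there should stabilise it by giving some electron density. It argued that the methyl group in the product would stand on a ring double bond with three carbon substituents, that this should help the product side, and that a late transition state would inherit a share of that help. The forecaster judged each effect to be slight, and it expected the methyl member to need the slightly lower activation energy.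

Now the energies, with their convention: what follows is electronic energy at B3LYP-D3/TZVP in the gas phase wherever nothing else is named, with each barrier counted from the reactant as the data set optimised it on its own. The energies are the RGD1 data set's own, at B3LYP-D3/TZVP; the set assigned each saddle point to its reaction with a trained classifier and reports no path followed from any of them at a DFT level; bond orders and charges are ours, at B3LYP-D3(BJ)/def2-SVP on the data set's geometries.

The calculation gives the effect of the one change on the barrier: the barrier in electronic energy at B3LYP-D3/TZVP in the gas phase (above the reactant as the data set optimised it on its own) of the methyl member lies 4.5 kcal/mol below that of the hydrogen member. On which member has the advantage: the blind forecast that the methyl member would have the lower barrier holds: the barrier in electronic energy at B3LYP-D3/TZVP in the gas phase (above the reactant as the data set optimised it on its own) for the methyl member, 56.1 kcal/mol, is lower than that for the hydrogen member, 60.6 kcal/mol. On the size of the gap: the blind forecast of 1.5 kcal/mol for the gap by which the methyl member would lie below the other, both barriers taken in electronic energy at B3LYP-D3/TZVP in the gas phase (above the reactant as the data set optimised it on its own), came out 3.0 kcal/mol too small.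

Next, the product side of the two closures: the reaction energy in electronic energy at B3LYP-D3/TZVP in the gas phase (between the molecules of the two sides, each as the data set optimised it on its own) for the methyl member, 14.1 kcal/mol, is lower than that for the hydrogen member, 20.4 kcal/mol.

Then the two saddle points themselves. For what is said of bonds and charges, bond orders are Wiberg bond orders in the IAO basis and charges are IAO charges, at B3LYP-D3(BJ)/def2-SVP on the data set's geometries. On where each saddle point stands between reactant and product, the transition state is central in both members. On the two carbons that are joined by the new bond, the two members are about the same in the charge on C7 and the charge on C8, all at the transition state.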